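`COC(=O)[c:5]1[n:6][n:8][cH:3][n:7][n:11]1.OC[C:10]#[CH:2]`

The bonds to be made are C5-C10 and C3-C2, and none is to be broken, in the step `COC(=O)[c:5]1[n:6][n:8][cH:3][n:7][n:11]1.OC[C:10]#[CH:2]>>COC(=O)[C@@:5]12[N:6]=[N:8][C@@H:3]([N:7]=[N:11]1)[CH:2]=[C:10]2CO`. As drawn, from left to right, this step is a Diels-Alder reaction of an azine with an alkyne. The azine on the left is a six-membered ring of four nitrogens and two carbons. Its atoms run C5, N6, N8, C3, N7, N11 and back to C5, with two nitrogens between the carbons on either side. C5 bears a methyl ester group, attached through the carbonyl carbon, and C3 bears a hydrogen. The alkyne is propargyl alcohol: C2 is its terminal carbon and bears a hydrogen, while C10 is its internal carbon and bears the hydroxymethyl group. On the right stands one bicyclic molecule with C5 and C3 as bridgeheads, linked by three bridges of two atoms each: N6-N8, N11-N7 and C10-C2. The new bond C5-C10 joins the ester-bearing ring carbon to the hydroxymethyl-bearing alkyne carbon, and the new bond C3-C2 joins the two carbons that bear hydrogen. C10-C2 drops from a triple to a double bond. N6-N8 and N11-N7 each rise to a double bond, and C5-N6, C5-N11, N7-C3 and N8-C3 each drop to a single bond. Each reaction energy is taken between the separate, relaxed molecules of the two sides; the two levels differ in how the energy is computed, not in the structures: the geometries are those of B3LYP-D3(BJ)/def2-SVP; the comparison is of electronic energies in the gas phase. This step's reaction energy is -39.8 kcal/mol at B3LYP/def2-SVP and -48.9 kcal/mol at B3LYP-D3(BJ)/def2-SVP; that is a shift of -9.1 kcal/mol. For this class (182 counted steps), the shift has its median at -8.8 kcal/mol; -11.0 kcal/mol to -6.9 kcal/mol holds eight of ten; this step is among those counted and lies inside that span. For a further step of this class, the class's rule gives that step's reaction energy at B3LYP-D3(BJ)/def2-SVP as the one at B3LYP/def2-SVP less 8.8 kcal/mol, give or take 2.2 kcal/mol, as far as that span reaches from the median; that margin is on the change of level alone. Applied to this step, the rule turns -39.8 kcal/mol into -48.6 kcal/mol (less 8.8 kcal/mol), where B3LYP-D3(BJ)/def2-SVP gives -48.9 kcal/mol, a gap of 0.3 kcal/mol, inside the margin; if the 8.8 kcal/mol is left out, the gap comes to 9.1 kcal/mol.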